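`C/[N+:4]([CH2-:6])=[CH:3]/C#N.C/[CH:8]=[CH:5]/[N+](=O)[O-]`

Let us put the bonds on the board. Two new bonds have to be made: C3-C8 forms, and C6-C5 forms. Nothing is broken outright. The one partner is `C/[N+:4]([CH2-:6])=[CH:3]/C#N`, with N4 in the middle carrying a methyl group and a formal positive charge, C6 as a methylene end carrying the formal negative charge, and C3 bearing the cyano group. The other partner is `C/[CH:8]=[CH:5]/[N+](=O)[O-]`, where C8 bears a methyl group and C5 bears the nitro group. In the drawing C8-C5 and N4-C3 each drop to a single bond. What comes out is `C[N:4]1[CH2:6][C@H:5]([N+](=O)[O-])[C@@H:8](C)[C@H:3]1C#N`, a five-membered ring of one nitrogen and four carbons, in which the cyano carbon sits next to the methyl carbon and the methylene sits next to the nitro carbon. The saddle point we are discussing has the endo shape.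

So what do we want to know? How many stages does the path have? Where on it does the transition state lie? How high is it? And how long are the two new bonds at the places where we stop and look?

We need a yardstick for bonding as we walk: the bond orders are of Wiberg's kind, in the IAO basis and the charges are IAO charges. We also need a convention for energy: barriers are counted from the complex of the two partners; unless something else is named they are given in electronic energy, in the gas phase, at B3LYP-D3(BJ)/def2-SVP.

We start with the outline of the path: the path has a single stage. As for the top of the hill, the transition state lies at 40% of the stretch of the path in which the bonds change. With the bond orders as the measure, judged by how far the bond changes have come, the transition state is early.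

Now we stop just past the top and look at the two carbon-carbon contacts, the one at the cyano end and the one at the methylene end. In the calculation, at 48% of the stretch of the path in which the bonds change the electronic energy at B3LYP-D3(BJ)/def2-SVP in the gas phase is 5.3 kcal/mol above the complex of the two partners, with C3-C8 at 2.22 Å (bond order 0.42), C6-C5 at 2.33 Å (0.32).

How far along must we walk until each contact has made its change by the midpoint measure? On the cyano side, C3-C8 is half changed at 53% of the stretch of the path in which the bonds change. On the methylene side, C6-C5 is half changed at 62% of that stretch.

Next we go close to the product end of the stretch and look at the same two distances, now as edges of the closing ring, and at the energy beside them. There, at 96% of the stretch of the path in which the bonds change the electronic energy at B3LYP-D3(BJ)/def2-SVP in the gas phase is 30.7 kcal/mol below the complex of the two partners, with C3-C8 at 1.66 Å (bond order 0.89), C6-C5 at 1.69 Å (0.88).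

That leaves the height of the hill itself. For the saddle point we write down a 5.9 kcal/mol barrier in electronic energy above the complex of the two partners at B3LYP-D3(BJ)/def2-SVP in the gas phase. Right beside it on the board goes a 6.1 kcal/mol barrier in electronic energy above the complex of the two partners at ωB97M-V/def2-TZVP//B3LYP-D3(BJ)/def2-SVP in the gas phase.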